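Student: How far does the barrier of this ring opening depend on the kind of calculation, and what do I allow for on the next one like it?

Tutor: Take the structures as drawn, and look at what sits on the labelled atoms: `Fc1ccccc1[C@@H:9]1[CH:3]=[CH:4][CH2:8]1>>Fc1ccccc1/[CH:9]=[CH:3]/[CH:4]=[CH2:8]`. As drawn, from left to right, this step is an electrocyclic ring opening of a cyclobutene.

The reactant has a four-membered ring of carbon atoms, C9, C3, C4 and C8. C9 is the one substituted ring atom: it bears a single hydrogen and an aryl group, and it is drawn as a stereocentre with a defined configuration. That aryl group is a benzene ring with a fluorine on the carbon next to the one joined to C9, so the fluorine stands ortho to the point of attachment. None of the atoms of the benzene ring carries a label. C3 and C4 each bear one hydrogen and share the double bond of the four-membered ring. C8 is a methylene carbon with two hydrogens and no substituent; it is joined to C4 and to C9.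

Now compare the two sides of the arrow. C9-C8 breaks, and the four-membered ring is lost. C9-C3 rises to a double bond, C4-C8 rises to a double bond, and C3-C4 drops to a single bond.

The product is an open-chain diene. C9 now bears the aryl group and one hydrogen, and C8 ends the chain as a methylene group. The double bond at C9 is drawn trans, with the aryl group and C4 on opposite sides.

Electronic energies in the gas phase, barriers from the reactant at its lowest located minimum; both levels on geometries from B3LYP-D3(BJ)/def2-SVP. From B3LYP/def2-SVP to B3LYP-D3(BJ)/def2-SVP this step's barrier goes from 27.4 kcal/mol to 27.4 kcal/mol: by 0.0 kcal/mol. The class's own record, 208 steps computed alike: a median move of -0.7 kcal/mol, eight of ten from -1.0 kcal/mol to +0.1 kcal/mol: this step lies inside that span. The barrier at B3LYP/def2-SVP with the class's median added came within 0.8 kcal/mol of the barrier at B3LYP-D3(BJ)/def2-SVP in eight of ten or more of these steps: allow for as much on a next step of the class. On this step itself 27.4 kcal/mol with the median added gives 26.7 kcal/mol, 0.7 kcal/mol from the 27.4 kcal/mol at B3LYP-D3(BJ)/def2-SVP: within that allowance.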